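`N#CC[C:4]1=[CH:2][C@@H:6](c2ccccc2)[N:1]=[N:3][CH2:5]1>>N#CC[C:4](/[CH:2]=[CH:6]/c1ccccc1)=[CH2:5].[N:1]#[N:3]`

`CCC(=O)[C:4]1=[CH:2][C@@H:6](c2ccccc2)[N:1]=[N:3][CH2:5]1>>CCC(=O)[C:4](/[CH:2]=[CH:6]/c1ccccc1)=[CH2:5].[N:1]#[N:3]`

Taken from left to right as drawn, each of the two reactions is a retro-Diels-Alder loss of dinitrogen from a 3,6-dihydropyridazine to a diene.

The single change between the two structures is the group on C4: a cyanomethyl group in the cyanomethyl member, a propanoyl group in the propanoyl member. On the left-hand side of each reaction stands one molecule, built on a six-membered ring of four carbon atoms and two nitrogen atoms. The ring runs C4, C2, C6, N1, N3, C5 and back to C4, with double bonds at C2-C4 and N1-N3 and a phenyl group on C6. On the right-hand side stand two molecules: an open-chain diene, which carries the phenyl group on C6, and dinitrogen, made up of N1 and N3.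

Two bonds break, the same two in both members: C6-N1 and C5-N3. No pair of atoms is joined on the right-hand side that is unjoined on the left. C2-C6 rises to a double bond, and so does C4-C5, while C2-C4 drops to a single bond. N1-N3, drawn double on the left, is drawn triple on the right.

The changed group stands on C4 on both sides, and C4 is itself an atom whose bonds change. In the propanoyl member the carbonyl carbon is bonded to C4; in the cyanomethyl member a methylene carbon is bonded to C4 and bears the cyano group. C4 is next to C5, one end of the broken C5-N3 bond. C6, the carbon of the broken C6-N1 bond, lies two bonds from C4, through C2.

The reaction energies compared come from the single level B3LYP-D3(BJ)/def2-SVP, for the gas phase; two reaction energies within 1.0 kcal/mol of each other are too close to call; otherwise the more negative one is named as the lower; the four numbers rest on the structures optimised at B3LYP-D3(BJ)/def2-SVP, on which the harmonic frequencies are computed at the same level; a reaction energy is, for both members, the difference between the separate, relaxed molecules of the two sides, left-hand side subtracted from right-hand side; zero-point correction means adding, for each molecule, the energy that its harmonic vibrations keep at absolute zero.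

In electronic energy the cyanomethyl member shows a reaction energy of -36.8 kcal/mol, the propanoyl member one of -33.5 kcal/mol, so that the cyanomethyl member lies 3.3 kcal/mol lower.

In the zero-point-corrected energy the reaction energy of the cyanomethyl member is -40.6 kcal/mol and that of the propanoyl member -37.5 kcal/mol, so that the cyanomethyl member lies 3.1 kcal/mol lower.

Subtracting the cyanomethyl member's reaction energy from the propanoyl member's gives the energy of a formal exchange: the propanoyl member's reaction forwards, the cyanomethyl member's backwards.

The cyanomethyl member's reaction energy shifts by -3.8 kcal/mol between electronic energy and the zero-point-corrected energy; the propanoyl member's shifts by -4.0 kcal/mol; that takes the difference from +3.3 kcal/mol to +3.1 kcal/mol: a change of 0.2 kcal/mol.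

The count for this class covers 315 pairs built from 253 reactions: a reaction energy shifts by 4.0 kcal/mol in the median, a difference by 0.2 kcal/mol (sizes only); eight in ten differences change by 0.4 kcal/mol at most; for the 240 pairs that can be ranked in electronic energy, the ranking in the zero-point-corrected energy is the same in 230, reversed in none and too close to call in 10; the pairs counted for the class include this pair.

For a pair of the class that was not counted, estimate the difference in the zero-point-corrected energy by the one in electronic energy; eight times out of ten the two lie within 0.4 kcal/mol; the lower member stays the lower in 230 of 240 pairs that can be ranked; one reaction energy alone shifts by 4.0 kcal/mol in the median, at least double the 0.2 kcal/mol of a difference; the counts compare one setting with the other and give no verdict on the harmonic treatment.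

Held against that rule, this pair's difference changes by 0.2 kcal/mol, within the rule's 0.4 kcal/mol; the cyanomethyl member stays the lower member, in electronic energy and in the zero-point-corrected energy.

How often such an estimate holds was counted on some computed cases of the class; for further cases it may hold less often.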